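On the board we have this step: `CC[C@H:4]([CH2:7]C(F)(F)F)[N+:1](C)(C)[O-:5]>>CC/[CH:4]=[CH:7]/C(F)(F)F.C[N:1](C)[OH:5]`. H7-O5 forms, H7-C7 breaks, C4-N1 breaks, and C7-C4 rises to a double bond.

Let us look at what carries these changes. N1 bears a formal positive charge and two methyl groups, and O5, bonded to it, bears a formal negative charge. C4 carries the ethyl group and is joined to C7, and C7 carries the trifluoromethyl group and the hydrogen H7. On the right we have two neutral molecules. One is an alkene with its double bond between C4 and C7. The other keeps the nitrogen with both methyl groups, and O5 now holds the former H7. One molecule goes in and two come out.

The step drawn here, read from left to right, is a Cope elimination.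

So what is open? How high is the saddle point between these two sides? From which point do we count that height? And when we keep the same structures and change the method, or wrap a continuum around them, what happens to the number we quote?

We need a convention before we write anything down: the setting, unless another is named: electronic energy, ωB97M-V/def2-TZVP//B3LYP-D3(BJ)/def2-SVP, the gas phase, with a barrier measured from the reactant at its lowest located minimum. The calculation finds a 20.7 kcal/mol barrier at ωB97M-V/def2-TZVP//B3LYP-D3(BJ)/def2-SVP in the gas phase, in electronic energy, above the reactant at its lowest located minimum.

Now the starting point. Our path has a minimum at its reactant end, and we can take that minimum as a zero of its own. A second count from there comes to a 20.7 kcal/mol barrier at ωB97M-V/def2-TZVP//B3LYP-D3(BJ)/def2-SVP in the gas phase, in electronic energy, above the minimum at the reactant end of the path.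

Next, what happens when the structures stay fixed and the method changes? Level after level on the same structures (the saddle point and the minima on both sides, from B3LYP-D3(BJ)/def2-SVP), the barrier in electronic energy above the reactant at its lowest located minimum in the gas phase reads 12.8 kcal/mol at B3LYP-D3(BJ)/def2-SVP, 15.3 kcal/mol at B3LYP/6-31G(d), 16.6 kcal/mol at B3LYP-D3(BJ)/6-31G(d), 21.7 kcal/mol at M06-2X/6-31G(d) and 20.7 kcal/mol at ωB97M-V/def2-TZVP.

We write the shifts beside those values, line by line. With B3LYP-D3(BJ)/def2-SVP as the reference, B3LYP/6-31G(d)//B3LYP-D3(BJ)/def2-SVP gives a barrier, counted from the reactant at its lowest located minimum, that is 2.5 kcal/mol higher, in electronic energy in the gas phase. On the next line, with B3LYP-D3(BJ)/def2-SVP as the reference, B3LYP-D3(BJ)/6-31G(d)//B3LYP-D3(BJ)/def2-SVP gives a barrier, counted from the reactant at its lowest located minimum, that is 3.8 kcal/mol higher, in electronic energy in the gas phase. On the line below, with B3LYP-D3(BJ)/def2-SVP as the reference, M06-2X/6-31G(d)//B3LYP-D3(BJ)/def2-SVP gives a barrier, counted from the reactant at its lowest located minimum, that is 8.9 kcal/mol higher, in electronic energy in the gas phase.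

Last come the continuum models, four lines of them. Going from the gas phase to a conductor-like polarizable continuum model of acetonitrile at B3LYP-D3(BJ)/def2-SVP, in electronic energy, raises the barrier, counted from the reactant at its lowest located minimum, by 3.6 kcal/mol. Beside that line, going from the gas phase to the SMD (solvation model based on density) continuum model of acetonitrile at B3LYP-D3(BJ)/def2-SVP, in electronic energy, raises the barrier, counted from the reactant at its lowest located minimum, by 2.3 kcal/mol. Then going from the gas phase to a conductor-like polarizable continuum model of toluene at B3LYP-D3(BJ)/def2-SVP, in electronic energy, raises the barrier, counted from the reactant at its lowest located minimum, by 2.0 kcal/mol. And on the final line, going from the gas phase to the SMD (solvation model based on density) continuum model of toluene at B3LYP-D3(BJ)/def2-SVP, in electronic energy, moves the barrier, counted from the reactant at its lowest located minimum, by 0.8 kcal/mol: the two values count as about the same.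

Where does the step lead?

We find a -1.5 kcal/mol reaction energy at B3LYP-D3(BJ)/def2-SVP in the gas phase, in electronic energy, between the minima at the two ends of the path.

The calculation also has a 1.5 kcal/mol reaction energy at ωB97M-V/def2-TZVP//B3LYP-D3(BJ)/def2-SVP in the gas phase, in electronic energy, between the minima at the two ends of the path.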